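`CN(C)C(=O)c1ccc(-[c:7]2[n:9][s:3][c:4](=O)[o:2]2)cc1`

What becomes of the bonds C7-O2, S3-C4, C7-N9 and C4-O2 in `CN(C)C(=O)c1ccc(-[c:7]2[n:9][s:3][c:4](=O)[o:2]2)cc1>>CN(C)C(=O)c1ccc([C:7]#[N+:9][S-:3])cc1.O=[C:4]=[O:2]`? The step drawn here, read from left to right, is a loss of carbon dioxide from a 1,3,4-oxathiazol-2-one to a nitrile sulfide.

C7-O2 and S3-C4 break, and no bond forms between atoms that are apart in the reactant. These two bonds belong to the heterocycle of the reactant, a ring of five atoms. In ring order the atoms are C7, N9, S3, C4 and O2, with O2 bonded back to C7.

C7 carries the aryl group and has N9 and O2 as its ring neighbours. N9 is bonded to C7 and S3 and bears no further group. S3 is bonded to N9 and C4 and bears no further group either. C4 is a ring carbonyl carbon: it is bonded to S3 and O2 and carries a doubly bonded oxygen outside the ring. No atom of this ring bears hydrogen.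

The aryl group on C7 is a benzene ring with two substituents in para positions. One is the heterocycle. The other is a dimethylamide group, joined through its carbonyl carbon, with two methyl groups on its nitrogen. This group and the benzene ring are drawn alike on both sides of the arrow.

The two breaking bonds share no atom, and C4 and O2 are bonded to each other. Cutting both divides the ring into two fragments: C4 and O2 in one, and C7, N9 and S3 in the other.

C4-O2 rises to a double bond, which gives carbon dioxide, with C4 doubly bonded to both of its oxygens. C7-N9 is drawn as a triple bond in the nitrile sulfide. There C7 bears the aryl group, N9 has a formal positive charge, and S3 stands at the end of the chain with a formal negative charge.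

B3LYP-D3(BJ)/def2-SVP for energies, geometries and harmonic frequencies alike, an ideal gas at 298.15 K and 1 atm; in this class one molecule passes through the saddle point, and barriers count from the reactant at its lowest located minimum. Added here are the changes in zero-point energy and thermal enthalpy and the entropy term, which is minus the temperature times the change in entropy. In electronic energy 34.1 kcal/mol, in free energy 30.8 kcal/mol: this reaction's correction comes to -3.3 kcal/mol. By itself the entropy term is -1.8 kcal/mol: on one molecule's way to the saddle point, translation and nearly all rotation stay as they were. 197 reactions of the class are counted: their median correction is -3.4 kcal/mol, and four of five run from -4.0 kcal/mol to -2.9 kcal/mol; here it lies inside that range. Among these reactions a correction of -3.4 kcal/mol brought the electronic barrier to the one in free energy, within a margin of 0.6 kcal/mol, in at least four cases in five. Here: 30.7 kcal/mol with the median correction, 30.8 kcal/mol by the calculation: 0.1 kcal/mol apart, inside the margin. B3LYP-D3(BJ)/def2-SVP puts this step's electronic barrier too low: on the same geometries ωB97M-V/def2-TZVP gives 42.0 kcal/mol.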